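`CC(C)/[CH:3]=[S+:7]/[O-:8].C[C:1](C)=[CH:9]OC(F)(F)F`

Five atoms, C3, S7, O8, C1 and C9, make up the ring in which the bonds change at the saddle point of the step `CC(C)/[CH:3]=[S+:7]/[O-:8].C[C:1](C)=[CH:9]OC(F)(F)F>>CC(C)[C@H:3]1[S:7][O:8][C:1](C)(C)[C@@H:9]1OC(F)(F)F`

The step drawn here, read from left to right, is a 1,3-dipolar cycloaddition of a sulfine (a thiocarbonyl oxide) to an alkene.

What do the structures show? On the left, C3 carries an isopropyl group and one hydrogen and is doubly bonded to S7, which also holds O8. The formal charges stand as plus on S7 and minus on O8. The partner is an alkene: C1 bears two methyl groups and C9 bears the trifluoromethoxy group. Two bonds form, C3-C9 and O8-C1. C3-S7 drops to a single bond, and so does C9-C1. In the drawn product, C3, S7, O8, C1 and C9 stand in a five-membered ring, with the isopropyl group on C3 and the trifluoromethoxy group on C9.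

Which saddle point is meant? It is exo, with the trifluoromethoxy group as the reference group on the alkene.

Where were the structures found? The saddle point and the minima on both sides were optimised at B3LYP-D3(BJ)/def2-SVP. Every other level below is a single point on those geometries.

Three questions stay open. How high is the barrier at each level? What reaction energy belongs to each? How large is the shift against the geometry's own level?

Begin with the level of the optimisation. Barriers are counted from the separated molecules; unless something else is named they are given in electronic energy, in the gas phase, at B3LYP-D3(BJ)/def2-SVP. The calculation arrives at a 6.7 kcal/mol barrier in electronic energy above the separated molecules at B3LYP-D3(BJ)/def2-SVP in the gas phase.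

What does the single point with the dispersion term removed give? That level has an 18.0 kcal/mol barrier in electronic energy above the separated molecules at B3LYP/def2-SVP//B3LYP-D3(BJ)/def2-SVP in the gas phase.

And the other basis set, with the dispersion term in place? Here the computed value is a 7.7 kcal/mol barrier in electronic energy above the separated molecules at B3LYP-D3(BJ)/6-31G(d)//B3LYP-D3(BJ)/def2-SVP in the gas phase.

One other functional remains, on the basis set of the geometry's own level. Its single point gives an 11.6 kcal/mol barrier in electronic energy above the separated molecules at ωB97X-D/def2-SVP//B3LYP-D3(BJ)/def2-SVP in the gas phase.

Now the other end of the step, the drawn product against the two starting molecules. The geometry's own level has a -46.6 kcal/mol reaction energy in electronic energy between the separate, relaxed molecules of the two sides at B3LYP-D3(BJ)/def2-SVP in the gas phase. The single point with the dispersion term removed has a -35.2 kcal/mol reaction energy in electronic energy between the separate, relaxed molecules of the two sides at B3LYP/def2-SVP//B3LYP-D3(BJ)/def2-SVP in the gas phase. The other basis set has a -45.0 kcal/mol reaction energy in electronic energy between the separate, relaxed molecules of the two sides at B3LYP-D3(BJ)/6-31G(d)//B3LYP-D3(BJ)/def2-SVP in the gas phase. The other functional has a -51.6 kcal/mol reaction energy in electronic energy between the separate, relaxed molecules of the two sides at ωB97X-D/def2-SVP//B3LYP-D3(BJ)/def2-SVP in the gas phase.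

That leaves the shifts, in the same order of levels. For the dispersion term, at B3LYP-D3(BJ)/def2-SVP, in electronic energy, the D3(BJ) dispersion term lowers the barrier, counted from the separated molecules, by 11.3 kcal/mol.

The remaining shift belongs to the other functional. Going from B3LYP-D3(BJ)/def2-SVP to ωB97X-D/def2-SVP//B3LYP-D3(BJ)/def2-SVP, in electronic energy in the gas phase, raises the barrier, counted from the separated molecules, by 4.9 kcal/mol. Outside that comparison, ωB97M-V/def2-TZVP, which benchmarks usually find more accurate, gives this step a barrier of 17.5 kcal/mol and a reaction energy of -37.9 kcal/mol on the same geometries.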